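Student: In `CCC(O)C(C)C=O`, how does the carbon skeleton come apart into `C/C=C/O` and `CCC=O`, and how high is the climb?

Start with what is drawn, in the labelled form `C[CH2:1][CH:2](O)[CH:4](C)[CH:7]=O`. C1 is the methylene carbon of an ethyl group and is attached to C2. C2 carries the hydroxyl group and is joined to C4. C4 carries a methyl group and is joined to C7, the carbon of the aldehyde group. The four carbons make a chain, and its two ends, C1 and C7, are not bonded in the reactant. In the products they are. The whole change is `C[CH2:1][CH:2](O)[CH:4](C)[CH:7]=O>>C/[CH:4]=[CH:2]/O.C[CH2:1][CH:7]=O`. The new bond is C1-C7, which forms. C2-C1 breaks and C4-C7 breaks. C2-C4 rises to a double bond, which gives the enol. The ethyl group ends up on the aldehyde carbon. At the transition state the reacting atoms make a ring of four atoms.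

What would one expect from the structures alone? A forecaster who saw no numbers reasoned that bringing four carbons into such a ring should cost a great deal of energy. It reasoned that an alkyl shift of this kind should be among the most difficult thermal processes, and it guessed its barrier accordingly. The forecaster thought that the hydroxyl oxygen could push a lone pair toward C2, so that C2-C1 would loosen at the start. The released C1 was expected to find its partner in the carbonyl carbon C7 while still leaving C2. The forecaster argued that C4-C7 would need to give way only once C1-C7 was substantially made. From this it expected a transition state about midway through the change. It also expected the migration and the expulsion to appear as two successive stages over a single saddle point.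

Now follow the path itself. Two conventions come beforehand: bond orders are Wiberg bond orders in the IAO basis and charges are IAO charges. Also, the level is B3LYP-D3(BJ)/def2-SVP in the gas phase and the energies are given in electronic energy, unless something else is named; a barrier is counted from the minimum at the reactant end of the path.

Look at the migrating carbon on the way up, and at the distances from C1 to its old and its new partner: 26% into the stretch of the path in which the bonds change, the electronic energy at B3LYP-D3(BJ)/def2-SVP in the gas phase stands at 57.9 kcal/mol above the minimum at the reactant end of the path; C1-C7 is 2.24 Å long (bond order 0.16), C2-C1 is 2.13 Å long (0.67), C4-C7 is 1.53 Å long (0.93).

Where does the top lie? The transition state comes at 51% of the stretch of the path in which the bonds change. Its height comes out as a 76.5 kcal/mol barrier in electronic energy above the minimum at the reactant end of the path at B3LYP-D3(BJ)/def2-SVP in the gas phase. With the second functional on the same geometry the calculation yields an 81.2 kcal/mol barrier in electronic energy above the minimum at the reactant end of the path at ωB97M-V/def2-TZVP//B3LYP-D3(BJ)/def2-SVP in the gas phase. As to the height, the blind forecast of 58.0 kcal/mol for the barrier in electronic energy above the minimum at the reactant end of the path at B3LYP-D3(BJ)/def2-SVP in the gas phase lies 18.5 kcal/mol under the calculated value. Concerning the place of the saddle point: the blind forecast that the transition state would be central holds: judged by how far the bond changes have come, the transition state is central.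

Do the bonds change one after the other? C2-C1 is half changed at 38% of the stretch of the path in which the bonds change, and C1-C7 is half changed at 48% of that stretch. C4-C7 is half changed at 68% of that stretch. Along the path C2-C1 changes before C4-C7. For the two bonds at C7, the blind forecast that C1-C7 would change before C4-C7 along the path holds: along the path C1-C7 changes before C4-C7. The forecast that the path would run in two stages does not hold: the path runs in one stage.

What remains is the end of the stretch, where the bond to watch is the one between the enol carbon C4 and the aldehyde carbon C7: 100% into the stretch of the path in which the bonds change, the electronic energy at B3LYP-D3(BJ)/def2-SVP in the gas phase stands at 29.1 kcal/mol above the minimum at the reactant end of the path; C1-C7 is 1.52 Å long (bond order 0.98), C2-C1 is 2.69 Å long (0.00), C4-C7 is 2.27 Å long (0.13).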